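`Cl[C:5]1=[C:3](c2ncco2)[O:4][C:8](=[O:6])[C:10]1=[O:2]>>[O+:6]#[C-:8].Cl[C:5]([C:3](c1ncco1)=[O:4])=[C:10]=[O:2]`

`CC(C)[C:3]1=[C:5](Cl)[C:10](=[O:2])[C:8](=[O:6])[O:4]1>>CC(C)[C:3]([C:5](Cl)=[C:10]=[O:2])=[O:4].[C-:8]#[O+:6]`

One class holds both reactions shown: taken from left to right as drawn, either one is a loss of carbon monoxide from a furan-2,3-dione to an alpha-oxoketene.

Common to both reactions: a chlorine on C5 and the same labelled atoms in the same places, so one account does for the oxazol-2-yl member and the isopropyl member alike. The left-hand side of each is a single molecule with a five-membered ring. Going round it: O4, C8, C10, C5, C3, back to O4, with O6 as carbonyl oxygen on C8, O2 as carbonyl oxygen on C10, and C3-C5 drawn double. The right-hand side of each is two separate molecules: carbon monoxide, made of C8 and O6, and an open-chain alpha-oxoketene holding everything else. Gone from the ring: O4-C8 breaks and C8-C10 breaks. New on the right: C3-O4 rises to a double bond, a ketone carbonyl, and C10-C5 rises to a double bond, the ketene unit. C5-C3 drops to a single bond. C8-O6, double on the left, is triple on the right. The one group that differs is the oxazol-2-yl ring in one member, the isopropyl group in the other. On both sides it sits on C3, an atom whose bonds change: a ring carbon on the left, the ketone carbon on the right. C3 itself is next to O4, one end of the broken O4-C8 bond.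

Which member has the lower, that is the more negative, reaction energy is said only for differences above 1.0 kcal/mol; one definition serves both members: right-hand side less left-hand side, taken between the separate, relaxed molecules of the two sides; the level B3LYP-D3(BJ)/def2-SVP and electronic energy are common to the four reaction energies; the same structures, those optimised in the gas phase, are used in both media.

The oxazol-2-yl member's reaction energy in the gas phase amounts to 26.2 kcal/mol, the isopropyl member's to 25.3 kcal/mol; neither is named as the lower, since 0.9 kcal/mol is too close to call.

The oxazol-2-yl member has a reaction energy of 26.4 kcal/mol in a conductor-like polarizable continuum model of acetonitrile, the isopropyl member one of 27.6 kcal/mol, so that the oxazol-2-yl member lies 1.2 kcal/mol lower.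

The difference, the isopropyl member's reaction energy less the oxazol-2-yl member's, is itself a reaction energy: that of a formal exchange, the isopropyl member's reaction run forwards and the oxazol-2-yl member's run backwards.

The step from the gas phase to the conductor-like model of acetonitrile changes the reaction energy of the oxazol-2-yl member by +0.2 kcal/mol and that of the isopropyl member by +2.3 kcal/mol; with its sign, the difference is -0.9 kcal/mol before and +1.2 kcal/mol after the change, 2.1 kcal/mol apart.

For 341 pairs from 235 reactions of the class, a reaction energy shifts by 1.7 kcal/mol in the median, a difference by 0.4 kcal/mol (sizes only); eight in ten differences change by 1.0 kcal/mol at most; ranking is possible in the gas phase for 196 pairs: in the conductor-like model of acetonitrile the ranking comes out the same in 185, opposite in 1, too close to call in 10; this pair was itself counted.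

Given a further pair from this class, the difference in the gas phase is kept as the estimate in the conductor-like model of acetonitrile, with 1.0 kcal/mol either way covering eight cases out of ten; in 185 of the 196 ranked pairs the lower member stays the same; one reaction energy alone shifts by 1.7 kcal/mol in the median, at least double the 0.4 kcal/mol of a difference; agreement between the two settings is counted; the accuracy of the continuum model is a separate matter.

The rule, applied to this pair, misses by 2.1 kcal/mol, outside the 1.0 kcal/mol allowed; and a ranking is possible in the conductor-like model of acetonitrile (the oxazol-2-yl member lower) but not in the gas phase.

How often such an estimate holds was counted on some computed cases of the class; for further cases it may hold less often.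

With the geometries unchanged, a better level, ωB97M-V/def2-TZVP, gives gas-phase reaction energies of +18.4 kcal/mol for the oxazol-2-yl member and +19.0 kcal/mol for the isopropyl member.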